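Look at the drawing with me: `C1CC1[C:4]#[N+:3][CH2-:9].CCN(C)[C:2]#[N:7]>>CCN(C)[C:2]1=[N:7][CH2:9][N:3]=[C:4]1C1CC1`. What sits on the reacting atoms? C4 carries a cyclopropane ring and a triple bond to N3, which bears a formal plus charge. C9 is a methylene end with a formal minus charge. On the other molecule, C2 carries an amino nitrogen with an ethyl and a methyl group, and it has a triple bond to N7. As drawn, from left to right, this step is a 1,3-dipolar cycloaddition of a nitrile ylide to a cyano group. Partner A is `[CH2-:9][N+:3]#[C:4]C1CC1`, which bears N3, C4 and C9, and partner B is `CCN(C)[C:2]#[N:7]`, which bears C2 and N7.

Which bonds must form? Two: C4-C2 and C9-N7. The product holds a new five-membered ring. Nothing is drawn as breaking, and C2-N7 and C4-N3 are each drawn triple on the left and double on the right. That leaves you with open questions. Do the two new bonds grow at an equal pace? Does charge pass between the partners? How high is the climb?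

Go to the transition state. Bond orders are Wiberg bond orders in the IAO basis and charges are IAO charges. The optimised structure has 2.41 Å for C4-C2 and 2.29 Å for C9-N7 at the transition state. Compare that with C4-C2 at 1.51 Å at the product end of the path and C9-N7 at 1.44 Å. How far has each new bond come? C4-C2 stands at 23% of its change in bond order at the transition state, and C9-N7 stands at 21% of its change in bond order. At the transition state, C4-C2 and C9-N7 are about equally far along. What about the bonds already present? The saddle point has C2-N7 with a bond order of 2.47 at the transition state and C9-N3 with a bond order of 1.54. Where does this point lie between the two ends? This is an early transition state, and the path runs in one stage.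

Now for the charge. Which partner gives electrons? Partner A has given up 0.14 e of charge at the transition state, and partner B has taken up 0.14 e of charge at the transition state. Look at the methylene end: C9 carries -0.28 e on C9 at the reactant end of the path, then -0.12 e on C9 at the transition state.

Let us turn to energies. Here the level is B3LYP-D3(BJ)/def2-SVP in the gas phase, energies are told in electronic energy with zero-point energy and a barrier is measured from the separated molecules, save where something else is named. Do the frontier orbitals single out a direction? The gap from the HOMO of partner A to the LUMO of partner B, 6.3 eV, and the gap from the HOMO of partner B to the LUMO of partner A, 6.4 eV, are about the same. How high is the climb? The calculation gives a barrier that comes to 7.7 kcal/mol in electronic energy with zero-point energy above the separated molecules at B3LYP-D3(BJ)/def2-SVP in the gas phase. What does it cost to bend each partner into shape, and what comes back from their contact? The 11.9 kcal/mol of electronic energy to distort partner A, the 9.8 kcal/mol of electronic energy to distort partner B and the electronic interaction energy of -15.4 kcal/mol between them add up to the barrier of 6.3 kcal/mol in electronic energy above the separated molecules at B3LYP-D3(BJ)/def2-SVP in the gas phase. Where does the step end? It closes with a reaction energy of -61.7 kcal/mol in electronic energy with zero-point energy between the separate, relaxed molecules of the two sides at B3LYP-D3(BJ)/def2-SVP in the gas phase.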